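Which bonds change when the two molecules of this reaction join, and at which atoms? The reaction as drawn, `[CH:1]#[N+:5][S-:6].CO[C@H](C)[CH:9]=[O:4]>>CO[C@H](C)[C@H:9]1[CH:1]=[N:5][S:6][O:4]1`, has one hydrogen on C1 and the sulfur S6 on N5 of the nitrile sulfide, while the aldehyde carbon C9 carries one hydrogen and a neighbouring carbon that bears a methoxy group and a methyl group. The step drawn here, read from left to right, is a 1,3-dipolar cycloaddition of a nitrile sulfide to a carbonyl group. This way round is one of two ways in which these two partners could add; calculation alone does not settle which way such partners take in an experiment. In the nitrile sulfide, C1 is triply bonded to N5, which bears a formal positive charge, and S6 bears a formal negative charge. In the aldehyde, C9 is doubly bonded to O4. The new bond C1-C9 joins the two carbons, and the new bond S6-O4 joins sulfur to the carbonyl oxygen. C9-O4 drops to a single bond, and C1-N5 is drawn double in the product, which carries no formal charges. The ring of the product has five atoms: C9, C1, N5, S6 and O4. The geometries are those optimised in the gas phase, and a solvent model enters by single-point energies on them; every barrier here is an electronic energy at B3LYP-D3(BJ)/def2-SVP; a barrier is counted from the separated molecules. For this step a barrier of 8.4 kcal/mol in the gas phase stands beside one of 12.6 kcal/mol in a conductor-like polarizable continuum model of acetonitrile, and the shift is +4.2 kcal/mol. Among the steps counted for the class, 49 in all, the same change of medium shifts the barrier by +3.8 kcal/mol in the median, and by +2.1 kcal/mol to +5.4 kcal/mol in eight of ten; this step is not one of the counted; it lies within that span; this step carries the note above, and most steps with such a note were left out of such counts. Where a further step of this class comes in, the class's rule gives that step's barrier in the conductor-like model of acetonitrile as the one in the gas phase plus 3.8 kcal/mol; the margin on that is 1.7 kcal/mol, the span's greatest distance from the median; the margin tells how well the one medium's barrier can stand in for the other's, nothing on the continuum model's accuracy. Carried out on this step, the rule gives 8.4 kcal/mol plus 3.8 kcal/mol, that is 12.2 kcal/mol, beside 12.6 kcal/mol computed in the conductor-like model of acetonitrile, a distance of 0.4 kcal/mol, inside the margin; the barrier in the gas phase, left as it is, lies 4.2 kcal/mol from the value computed in the conductor-like model of acetonitrile.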